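The forecaster in this case could see the structures of both sides, the bonds that change, the level, the medium and what was asked; it could see no number of the calculation. The step as drawn is `C[Si](C)(C)C[C:5](=[O:4])/[CH:8]=[CH:3]\[O:9][SiH3:6]>>C[Si](C)(C)C/[C:5]([O:4][SiH3:6])=[CH:8]/[CH:3]=[O:9]`. The step drawn here, read from left to right, is a 1,5-shift of a silyl group between the two oxygens of a silyl enol ether of a 1,3-dicarbonyl compound.

On the left, Si6 carries three hydrogens and sits on O9, and O9 stands on C3 of the chain C3, C8, C5. That chain ends at C5, which bears the carbonyl oxygen O4 and a methylene group with a trimethylsilyl group on it. C3 and C8 share the carbon-carbon double bond of the left side. On the right, Si6 sits on O4, C5 and C8 share the double bond, and C3 carries O9 as an aldehyde carbonyl. So O4-Si6 forms and O9-Si6 breaks in the same step. As drawn, C3-O9 rises to a double bond and C5-C8 rises to a double bond, while O4-C5 drops to a single bond and C8-C3 drops to a single bond. The drawing leaves open the height of the step and the shape of its saddle point.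

The forecaster pictured a cyclic transition state with silicon bound to both oxygens at once. It reasoned that silicon would tolerate such an arrangement well. The forecaster argued that the Z geometry of the enol ether would already turn the oxygen lone pairs toward silicon. It expected the conjugated bridge to spread the shift of charge. From these points the forecaster inferred a single figure for the barrier. The forecaster reasoned that a ketone carbonyl should be more stabilized than an aldehyde one. It concluded that the product should lie somewhat above the reactant. The forecaster thought the symmetry of the cyclic arrangement would keep the transition state central. The forecaster expected both silicon-oxygen distances to stretch beyond a normal single bond. It reasoned that O4-Si6 should be the longer of the two because the product should lie above the reactant, but this runs the Hammond postulate backwards: an uphill step points to a later transition state and so to a shorter forming bond.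

In the calculation the saddle point has a single imaginary frequency of 243i cm-1. Of the stretching of the two forming and breaking bonds in the imaginary mode, O4-Si6 makes up 48%, and of the stretching of the two forming and breaking bonds in the imaginary mode, O9-Si6 makes up 52%.

Take the bond that breaks. Read from the left side, the computed path has O9-Si6 at 1.73 Å at the reactant end of the path and then O9-Si6 at 1.90 Å at the transition state. The forecast of 1.90 Å for O9-Si6 is exactly the calculated value and counts as a hit. The other bond is read from the opposite side, where the path has O4-Si6 at 1.72 Å at the product end of the path and then O4-Si6 at 1.90 Å at the transition state. For the forming bond, the forecast of 1.97 Å for O4-Si6 is 0.07 Å longer than the calculated value and counts as a hit. O4-Si6 at the transition state, 1.90 Å, and O9-Si6, 1.90 Å, are about the same.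

By bond order is meant the Wiberg bond order in the IAO basis, by charge the IAO charge, at B3LYP-D3(BJ)/def2-SVP. How far, then, have the bonds come at the saddle point? The two bonds to silicon stand at an O4-Si6 bond order of 0.47 at the transition state and an O9-Si6 bond order of 0.48. Along the carbon bridge the optimised structure has a C5-C8 bond order of 1.30 and a C8-C3 bond order of 1.43. The two carbon-oxygen bonds come to a C3-O9 bond order of 1.40 and an O4-C5 bond order of 1.38.

The charges are best read in pairs, each atom beside itself. For the migrating atom the path opens with Si6 with a charge of 0.87 e at the reactant end of the path and reaches Si6 with a charge of 0.84 e at the transition state. The departure oxygen appears as O9 with a charge of -0.52 e at the reactant end of the path and then as O9 with a charge of -0.46 e at the transition state. The receiving oxygen appears as O4 with a charge of -0.46 e at the reactant end of the path and then as O4 with a charge of -0.48 e at the transition state.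

Progress along the path comes next. O4-Si6 has made 60% of its change in bond order, and O9-Si6 has made 40% of its change in bond order. The two forming and breaking bonds have made 50% of their change in bond order on average, with a synchronicity of 0.80 at the transition state. On where the saddle point lies along the path, the blind forecast that the transition state would be central holds: the transition state is central.

There remains the height of the step, the one quantity the structures give no direct reading of. What follows is electronic energy at ωB97M-V/def2-TZVP on geometries from B3LYP-D3(BJ)/def2-SVP in the gas phase wherever nothing else is named, with each barrier counted from the reactant at its lowest located minimum. Between the two sides the calculation places a reaction energy of 1.3 kcal/mol in electronic energy between the separate, relaxed molecules of the two sides at ωB97M-V/def2-TZVP//B3LYP-D3(BJ)/def2-SVP in the gas phase. For the climb to the saddle point, on the geometries optimised at B3LYP-D3(BJ)/def2-SVP, the saddle point's and those of the minima on both sides, the barrier in electronic energy above the reactant at its lowest located minimum in the gas phase comes to 4.5 kcal/mol at B3LYP-D3(BJ)/def2-SVP, 3.5 kcal/mol at B3LYP-D3(BJ)/6-31G(d), 3.5 kcal/mol at M06-2X/6-31G(d), 4.6 kcal/mol at M06-2X/def2-TZVP and 4.0 kcal/mol at ωB97M-V/def2-TZVP. The blind forecast of 22.0 kcal/mol for the barrier in electronic energy above the reactant at its lowest located minimum at ωB97M-V/def2-TZVP//B3LYP-D3(BJ)/def2-SVP in the gas phase lies 18.0 kcal/mol over the calculated value.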